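Drawn out, the reaction is `C[C@H:6]([CH:7]=O)[CH2:3][OH:9]>>C[CH:6]=[C:7]=O.[O:9]=[CH2:3].[H][H]`. In the reactant `C[C@H:6]([CH:7]=O)[CH2:3][OH:9]`, C6 carries a methyl group, one hydrogen, the aldehyde carbon C7 and the methylene carbon C3. C7 bears the aldehyde oxygen and the hydrogen H7; C3 bears two hydrogens and the hydroxyl oxygen O9, whose hydrogen is H9. In this step, as in every member of its class, a hydrogen-hydrogen bond forms, a carbon-carbon bond breaks, a carbon-hydrogen bond breaks, a hydrogen-oxygen bond breaks, a carbon-carbon single bond becomes a double bond and a carbon-oxygen single bond becomes a double bond; the members are steps that start from one molecule, all from two public data sets and recomputed here. In the steps of one class the same bonds change and the same ones share an atom; the members have at most 8 non-hydrogen atoms.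

The hydrogen on the aldehyde carbon and the hydrogen on the hydroxyl oxygen are the two that leave: C7-H7 breaks, O9-H9 breaks, and H9-H7 forms, and the product is `[H][H]`, a hydrogen molecule. Between the two groups, C6-C3 breaks, and this cuts the carbon skeleton into two fragments, one holding C6 and C7, the other holding C3 and O9. H7, C7, C6, C3, O9 and H9 are the reacting atoms, and at the saddle point they form a ring of six atoms. On the fragment with the aldehyde oxygen, C6-C7 rises to a double bond; C7 now bears no hydrogen and stands between two double bonds, and the product is the ketene `C[CH:6]=[C:7]=O`, with the methyl group and one hydrogen on C6. On the other fragment, C3-O9 rises to a double bond, and the product is formaldehyde, `C=O`.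

In this class one molecule passes through the saddle point; its barriers here are measured from the minimum at the reactant end of the path, at B3LYP-D3(BJ)/def2-SVP, on that level's own geometries and harmonic frequencies, the gas ideal at 1 atm, 298.15 K. Three terms lead from the electronic barrier to the free energy of activation: zero-point energy, thermal enthalpy, and minus the temperature times the entropy, each as a change. This step's barrier is 76.7 kcal/mol in electronic energy and 69.9 kcal/mol in free energy: a correction of -6.8 kcal/mol. Taken alone the entropy term amounts to -0.2 kcal/mol; with one molecule, translation is kept and rotation nearly so, and what changes is vibration. Among 41 steps of this class the correction runs from -8.7 kcal/mol to -5.5 kcal/mol in four cases of five, with -7.5 kcal/mol as its median; the step told here lies inside that range. For a further step of the class: its electronic barrier less 7.5 kcal/mol, margin 2.0 kcal/mol: enough in at least four of five counted steps. Applied here the rule yields 69.2 kcal/mol, the calculation 69.9 kcal/mol; that leaves 0.7 kcal/mol, which is inside the margin. With the geometries unchanged, a better level, ωB97M-V/def2-TZVP, gives this step an electronic barrier of 86.2 kcal/mol.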